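On the board we have `Fc1cccc(/[CH:8]=[CH:7]/[CH2:9][Si:6](F)(F)F)c1>>Fc1cccc([C@@H:8]([CH:7]=[CH2:9])[Si:6](F)(F)F)c1`. Let us read the left side slowly. Si6 carries three fluorine atoms and is bonded to the methylene carbon C9. C9 is bonded to C7, and C7 is double-bonded to C8. C8 carries a hydrogen atom and a benzene ring with one fluorine on it. On the right side, Si6 is bonded to C8, so C8 bears the silicon group, the ring and a hydrogen, while C9 has become the methylene end of a vinyl group.

As drawn, from left to right, this step is a 1,3-silyl shift of an allylsilane.

Going across the arrow, Si6-C8 forms and Si6-C9 breaks. In the same step, C9-C7 rises to a double bond and C7-C8 drops to a single bond. The three carbons stay joined, and the silicon group travels from one end of them to the other.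

Now we want a barrier for this step, and one saddle point can carry several numbers. How high is it? From which minimum do we count? What happens to the number when we keep the structures and change the level? What happens when we surround the molecule with a continuum?

Unless something else is named, an energy here is an electronic energy at ωB97M-V/def2-TZVP on geometries from B3LYP-D3(BJ)/def2-SVP in the gas phase and a barrier is counted from the reactant at its lowest located minimum. For the climb to the saddle point, the calculation gives a 47.4 kcal/mol barrier at ωB97M-V/def2-TZVP//B3LYP-D3(BJ)/def2-SVP in the gas phase, in electronic energy, above the reactant at its lowest located minimum.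

The reactant here is one molecule, so our zero lies on that molecule. The end of the path offers a starting point of its own, and from it we write down a 47.2 kcal/mol barrier at ωB97M-V/def2-TZVP//B3LYP-D3(BJ)/def2-SVP in the gas phase, in electronic energy, above the minimum at the reactant end of the path.

Now we turn to the level of theory. Keeping the structures of the saddle point and of the minima on both sides as B3LYP-D3(BJ)/def2-SVP gave them, the barrier in electronic energy above the reactant at its lowest located minimum in the gas phase is 47.2 kcal/mol at B3LYP-D3(BJ)/def2-SVP, 46.0 kcal/mol at M06-2X/6-31G(d), 45.2 kcal/mol at PBE0-D3(BJ)/def2-TZVP, 47.3 kcal/mol at ωB97X-D/def2-SVP and 47.4 kcal/mol at ωB97M-V/def2-TZVP.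

We can also take the entries one at a time. With B3LYP-D3(BJ)/def2-SVP as the reference, M06-2X/6-31G(d)//B3LYP-D3(BJ)/def2-SVP gives a barrier, counted from the reactant at its lowest located minimum, that is 1.2 kcal/mol lower, in electronic energy in the gas phase. Moving along the row, with B3LYP-D3(BJ)/def2-SVP as the reference, PBE0-D3(BJ)/def2-TZVP//B3LYP-D3(BJ)/def2-SVP gives a barrier, counted from the reactant at its lowest located minimum, that is 2.0 kcal/mol lower, in electronic energy in the gas phase. For the next entry, with B3LYP-D3(BJ)/def2-SVP as the reference, ωB97X-D/def2-SVP//B3LYP-D3(BJ)/def2-SVP moves the barrier, counted from the reactant at its lowest located minimum, by no more than 0.1 kcal/mol, in electronic energy in the gas phase: the two values count as about the same.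

Last come the continuum treatments, two models for each of two solvents. The barrier, counted from the reactant at its lowest located minimum, falls by 1.7 kcal/mol on the way from the gas phase into a conductor-like polarizable continuum model of acetonitrile, at B3LYP-D3(BJ)/def2-SVP, in electronic energy. Alongside it, the barrier, counted from the reactant at its lowest located minimum, falls by 1.8 kcal/mol on the way from the gas phase into the SMD (solvation model based on density) continuum model of acetonitrile, at B3LYP-D3(BJ)/def2-SVP, in electronic energy. Turning to the other solvent, the barrier, counted from the reactant at its lowest located minimum, moves by 0.9 kcal/mol on the way from the gas phase into a conductor-like polarizable continuum model of toluene, at B3LYP-D3(BJ)/def2-SVP, in electronic energy: the two values count as about the same. Beside that, the barrier, counted from the reactant at its lowest located minimum, moves by 0.3 kcal/mol on the way from the gas phase into the SMD (solvation model based on density) continuum model of toluene, at B3LYP-D3(BJ)/def2-SVP, in electronic energy: the two values count as about the same.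

Where does the step lead? The step has a reaction energy of 5.2 kcal/mol at ωB97M-V/def2-TZVP//B3LYP-D3(BJ)/def2-SVP in the gas phase, in electronic energy, between the minima at the two ends of the path. It also has a reaction energy of 5.8 kcal/mol at B3LYP-D3(BJ)/def2-SVP in the gas phase, in electronic energy, between the minima at the two ends of the path.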